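Take nothing on trust and begin with what is drawn. In `C/[CH:7]=[N:1]\[NH:3][CH2:8]C`, C7 carries a methyl group and one hydrogen and is double-bonded to N1. N1 has no hydrogen of its own. N3 carries one hydrogen and links N1 to C8, and C8 bears a methyl group and H8. The step as drawn is `C/[CH:7]=[N:1]\[NH:3][CH2:8]C>>C[CH2:7]/[N:1]=[NH+:3]/[CH-:8]C`. H8 leaves C8 and arrives on C7, two carbons joined only through N3 and N1. C7-H8 forms, C8-H8 breaks, C7-N1 drops to a single bond, and N1-N3 rises to a double bond. The drawn product carries a positive charge on N3 and a negative charge on C8.

The forecaster reasoned that the passage of H8 across N3 and N1 would force a bent transfer geometry. It argued that the separated charges on N3 and C8 should put the product high above the reactant, with nothing at hand to support them. From those two costs the forecaster inferred a value for the barrier. A product lying that high should pull the transition state late, close to the product in form. C8-H8 was expected to change before C7-H8, with C7-H8 the last to be completed. The forecaster assumed one continuous stage through a single saddle, with no intermediate.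

Now to the calculation, whose terms come first. Barriers are counted from the minimum at the reactant end of the path; unless something else is named they are given in electronic energy, in the gas phase, at B3LYP-D3(BJ)/def2-SVP. Bond orders are Wiberg bond orders in the IAO basis.

What do C7-H8 and C8-H8 look like partway up? At 30% of the stretch of the path in which the bonds change the electronic energy at B3LYP-D3(BJ)/def2-SVP in the gas phase is 70.8 kcal/mol above the minimum at the reactant end of the path, with C7-H8 at 1.71 Å (bond order 0.25), C8-H8 at 1.54 Å (0.63).

Where does the transition state lie? The transition state lies at 50% of the stretch of the path in which the bonds change. The blind forecast that the transition state would be late does not hold: judged by how far the bond changes have come, the transition state is central.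

How high is that saddle? The calculation gives a barrier in electronic energy above the minimum at the reactant end of the path at B3LYP-D3(BJ)/def2-SVP in the gas phase that comes to 78.4 kcal/mol. Beside it stands a barrier in electronic energy above the minimum at the reactant end of the path at ωB97M-V/def2-TZVP//B3LYP-D3(BJ)/def2-SVP in the gas phase that comes to 80.5 kcal/mol. On the height of the saddle, the blind forecast of 45.0 kcal/mol for the barrier in electronic energy above the minimum at the reactant end of the path at B3LYP-D3(BJ)/def2-SVP in the gas phase was 33.4 kcal/mol too low.

For the sequence of the two bonds to H8, the blind forecast that C8-H8 would change before C7-H8 along the path has the numbers leaning its way: they put C8-H8 ahead, though not by enough on every measure for a firm call. The forecast that the path would run in one stage holds: the path runs in one stage.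

Which of C7 and C8 holds H8 further along? At 95% of the stretch of the path in which the bonds change the electronic energy at B3LYP-D3(BJ)/def2-SVP in the gas phase is 62.5 kcal/mol above the minimum at the reactant end of the path, with C7-H8 at 1.14 Å (bond order 0.87), C8-H8 at 2.23 Å (0.05).

At 95% of that stretch the path is not yet at its end: the energy there lies 42.3 kcal/mol above the minimum at the product end of the path. The calculation gives a 20.2 kcal/mol reaction energy in electronic energy between the minima at the two ends of the path at B3LYP-D3(BJ)/def2-SVP in the gas phase.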